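We start with the groups on the reacting atoms in `c1ccc([N-:3][N+:9]#[CH:6])cc1.COC[C:7]#[CH:1]>>COC[c:7]1[cH:6][n:9][n:3](-c2ccccc2)[cH:1]1`. On the left-hand molecule N3 bears the phenyl ring and a formal negative charge, N9 bears a formal positive charge, and C6 bears one hydrogen. C6 and N9 are joined by a triple bond as drawn. On its partner C7 carries the methoxymethyl group and C1 carries one hydrogen, and these two carbons are also joined by a triple bond. Reading across the arrow, C6-C7 forms and N3-C1 forms. That places the phenyl-bearing N3 next to C1, and the methoxymethyl-bearing C7 next to C6. The product carries a ring of five atoms, with N9 between N3 and C6.

As drawn, from left to right, this step is a 1,3-dipolar cycloaddition of a nitrile imine to an alkyne.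

What would one expect from these drawings alone? The forecaster pictured a dipole high in energy, and it reasoned that the lone hydrogen on C6 should leave that carbon end open and especially reactive. The forecaster argued that the phenyl group on N3 should lend mild stabilization. The methoxymethyl group on C7 was thought to do little to the triple bond. The forecaster expected a small frontier orbital gap and a barrier kept down by that open end. For the far end of the path, the forecaster reasoned that the reaction energy should be negative: two pi bonds would give way to two sigma bonds, the cumulated dipole would relax, and an aromatic heterocycle would appear.

One note goes in the corner of the board: the setting, unless another is named: electronic energy, ωB97M-V/def2-TZVP//B3LYP-D3(BJ)/def2-SVP, the gas phase, with a barrier measured from the separated molecules. For the climb, the calculation arrives at a barrier that comes to 8.0 kcal/mol above the separated molecules, in electronic energy at ωB97M-V/def2-TZVP//B3LYP-D3(BJ)/def2-SVP in the gas phase. The blind forecast of 11.0 kcal/mol for the barrier in electronic energy above the separated molecules at ωB97M-V/def2-TZVP//B3LYP-D3(BJ)/def2-SVP in the gas phase lies 3.0 kcal/mol over the calculated value.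

So where do we put the zero? The two partners also meet in a complex, a minimum at the reactant end of the path, and from there we write a barrier that comes to 11.9 kcal/mol above the complex of the two partners, in electronic energy at ωB97M-V/def2-TZVP//B3LYP-D3(BJ)/def2-SVP in the gas phase. Counted from the complex of the two partners the barrier in electronic energy at B3LYP-D3(BJ)/def2-SVP in the gas phase is 5.1 kcal/mol higher than counted from the separated molecules. One caution: in a basis of this size each partner borrows the other's basis functions once the two are close, which lowers the complex and the transition state by a few kcal/mol against the separated molecules (basis-set superposition).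

Now we hold the structures still and change the method. Keeping the structures of the saddle point and of the minima on both sides as B3LYP-D3(BJ)/def2-SVP gave them, the barrier in electronic energy above the separated molecules in the gas phase is 4.6 kcal/mol at B3LYP-D3(BJ)/def2-SVP, 2.9 kcal/mol at B3LYP-D3(BJ)/6-31G(d), 7.5 kcal/mol at ωB97X-D/def2-SVP, 9.5 kcal/mol at ωB97X-D/def2-TZVP and 8.0 kcal/mol at ωB97M-V/def2-TZVP. Taking one change at a time, set against B3LYP-D3(BJ)/def2-SVP, B3LYP-D3(BJ)/6-31G(d)//B3LYP-D3(BJ)/def2-SVP lowers the barrier, counted from the separated molecules, by 1.7 kcal/mol; both barriers are in electronic energy in the gas phase. Then set against B3LYP-D3(BJ)/def2-SVP, ωB97X-D/def2-SVP//B3LYP-D3(BJ)/def2-SVP raises the barrier, counted from the separated molecules, by 2.9 kcal/mol; both barriers are in electronic energy in the gas phase. To close the comparison of methods, set against B3LYP-D3(BJ)/def2-SVP, ωB97X-D/def2-TZVP//B3LYP-D3(BJ)/def2-SVP raises the barrier, counted from the separated molecules, by 4.9 kcal/mol; both barriers are in electronic energy in the gas phase.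

Last, we put a continuum around the molecules. At B3LYP-D3(BJ)/def2-SVP, in electronic energy, a conductor-like polarizable continuum model of acetonitrile in place of the gas phase raises the barrier, counted from the separated molecules, by 1.3 kcal/mol. Next on the board, at B3LYP-D3(BJ)/def2-SVP, in electronic energy, the SMD (solvation model based on density) continuum model of acetonitrile in place of the gas phase moves the barrier, counted from the separated molecules, by 0.6 kcal/mol: the two values count as about the same. Then at B3LYP-D3(BJ)/def2-SVP, in electronic energy, a conductor-like polarizable continuum model of toluene in place of the gas phase moves the barrier, counted from the separated molecules, by 0.8 kcal/mol: the two values count as about the same. To finish the media, at B3LYP-D3(BJ)/def2-SVP, in electronic energy, the SMD (solvation model based on density) continuum model of toluene in place of the gas phase moves the barrier, counted from the separated molecules, by 0.2 kcal/mol: the two values count as about the same.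

The step leads to a -106.5 kcal/mol reaction energy between the minima at the two ends of the path, in electronic energy at ωB97M-V/def2-TZVP//B3LYP-D3(BJ)/def2-SVP in the gas phase. We also write down a -103.7 kcal/mol reaction energy between the minima at the two ends of the path, in electronic energy at B3LYP-D3(BJ)/def2-SVP in the gas phase. The two sides give a -110.5 kcal/mol reaction energy between the separate, relaxed molecules of the two sides, in electronic energy at ωB97M-V/def2-TZVP//B3LYP-D3(BJ)/def2-SVP in the gas phase. The blind forecast of -85.0 kcal/mol for the reaction energy in electronic energy between the separate, relaxed molecules of the two sides at ωB97M-V/def2-TZVP//B3LYP-D3(BJ)/def2-SVP in the gas phase lies 25.5 kcal/mol over the calculated value.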